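`C[C:4]#[N+:2][S-:5].c1coc([CH:6]=[O:3])n1`

Groups at the reacting atoms, for my own later use: a methyl group sits on C4 of `C[C:4]#[N+:2][S-:5]`, with N2 next to it and S5 at the other end of the chain. In `c1coc([CH:6]=[O:3])n1`, C6 is an aldehyde carbon carrying one hydrogen and an oxazole ring, attached at the ring carbon that lies between the ring oxygen and the ring nitrogen. The product as drawn is `C[C:4]1=[N:2][S:5][O:3][C@H:6]1c1ncco1`.

The step drawn here, read from left to right, is a 1,3-dipolar cycloaddition of a nitrile sulfide to a carbonyl group. This way round is one of two ways in which these two partners could add; calculation alone does not settle which way such partners take in an experiment.

In the nitrile sulfide, C4 is triple-bonded to N2, N2 has a formal positive charge and S5 a formal negative one. In the aldehyde, C6 is double-bonded to O3. The new bond C4-C6 joins the two carbons, and the new bond S5-O3 joins sulfur to oxygen. C4-N2 drops to a double bond and C6-O3 drops to a single bond. The product has a five-membered ring made of C4, N2, S5, O3 and C6, and it carries no formal charges. C6 is drawn there as a stereocentre, bearing hydrogen, the oxazole ring, O3 and C4.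

The zero of every barrier is the separated molecules; one level serves throughout, B3LYP-D3(BJ)/def2-SVP, and the energies are electronic; every structure stays as optimised in the gas phase; a solvent model changes the energy alone. For this step the calculation gives a barrier of 10.6 kcal/mol in the gas phase and of 13.3 kcal/mol in a conductor-like polarizable continuum model of toluene; that makes a shift of +2.7 kcal/mol. Looking at all 52 counted steps of this class, the median of the shifts is +1.9 kcal/mol, and +1.2 kcal/mol to +2.7 kcal/mol is the span of eight in ten; this step is not one of the counted; it lies at the upper edge of that span; most steps that come with a remark of their own, like the one given above, were kept out of such counts. With a further step of the class in view, the barrier in the gas phase plus 1.9 kcal/mol serves as the estimate of the one in the conductor-like model of toluene; the margin that goes with the estimate is 0.8 kcal/mol (so far does the span reach from its median); no error of a continuum model is in that margin, only the spread of the shift. Carried out on this step, the rule gives 10.6 kcal/mol plus 1.9 kcal/mol, that is 12.5 kcal/mol; in the conductor-like model of toluene the calculation finds 13.3 kcal/mol, and that leaves 0.8 kcal/mol, inside the margin; had nothing been added, 2.7 kcal/mol would lie between the two.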